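`C[C:8]#[C:2]C.C[Si](C)(C)C[S:3][OH:1]>>C[Si](C)(C)C[S@:3](/[C:2](C)=[CH:8]/C)=[O:1]`

`C[C:8]#[C:2]C.Fc1c(F)c(F)c([S:3][OH:1])c(F)c1F>>C/[CH:8]=[C:2](\C)[S@:3](c1c(F)c(F)c(F)c(F)c1F)=[O:1]`

Taken from left to right as drawn, the one reaction is a syn addition of a sulfenic acid to an alkyne over five centres, giving the vinyl sulfoxide and so is the other.

The group on S3 is the single change between the two reactions: a (trimethylsilyl)methyl group in the (trimethylsilyl)methyl member, a pentafluorophenyl group in the pentafluorophenyl member. In the (trimethylsilyl)methyl member, S3 is bonded to a methylene carbon, and that carbon carries the silicon atom with its three methyl groups. In the pentafluorophenyl member, S3 is bonded directly to a carbon of the ring, whose other five carbons each carry a fluorine atom. The left-hand side of each reaction holds two separate molecules. One is the alkyne, with C2 and C8 joined by a triple bond and a methyl group on each of them. The other is the sulfenic acid, in which S3 carries the group and a single bond to O1, and O1 carries H1. The right-hand side holds one molecule, the vinyl sulfoxide. In both members, C2-S3 forms, C8-H1 forms and O1-H1 breaks. C8-C2, a triple bond on the left-hand side, is drawn as a double bond on the right-hand side, and the sulfur-oxygen bond, drawn single on the left-hand side, is drawn double on the right-hand side. S3 is one of the atoms whose bonds change, and the group stands directly on it on both sides.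

The reaction energies compared come from the single level B3LYP-D3(BJ)/def2-SVP, for the gas phase; reactants and products keep the structures optimised at B3LYP-D3(BJ)/def2-SVP, where their harmonic frequencies are computed as well; right-hand side less left-hand side, taken between the separate, relaxed molecules of the two sides: that is either member's reaction energy; lower means further towards the negative; at 1.0 kcal/mol or less apart, two reaction energies are too close to call; in the zero-point-corrected energy each molecule's electronic energy is raised by the zero-point energy of its harmonic vibrations.

In electronic energy the reaction energy of the (trimethylsilyl)methyl member is -24.9 kcal/mol and that of the pentafluorophenyl member -19.3 kcal/mol; the (trimethylsilyl)methyl member's reaction energy is the lower of the two, by 5.6 kcal/mol.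

Taken in the zero-point-corrected energy, the reaction energy is -22.0 kcal/mol in the (trimethylsilyl)methyl member's case and -16.8 kcal/mol in the pentafluorophenyl member's: a difference of 5.2 kcal/mol, and the (trimethylsilyl)methyl member lies lower.

Run the pentafluorophenyl member's reaction forwards and the (trimethylsilyl)methyl member's backwards, on paper: the energy of that exchange is the pentafluorophenyl member's reaction energy less the (trimethylsilyl)methyl member's.

Between electronic energy and the zero-point-corrected energy the shifts in reaction energy are +2.9 kcal/mol for the (trimethylsilyl)methyl member, +2.5 kcal/mol for the pentafluorophenyl member; that takes the difference from +5.6 kcal/mol to +5.2 kcal/mol: a change of 0.4 kcal/mol.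

From 172 reactions of this class 217 pairs were formed and counted: the median shift of a reaction energy is 2.9 kcal/mol in size, the median change of a difference 0.1 kcal/mol; eight in ten differences change by 0.2 kcal/mol or less; 144 pairs can be ranked in electronic energy, and in the zero-point-corrected energy the ranking is unchanged in 143, reversed in none and lost, as too close, in 1; that count includes this pair.

For a pair of the class that was not counted, estimate the difference in the zero-point-corrected energy by the one in electronic energy; eight times out of ten the two lie within 0.2 kcal/mol; the lower member stays the lower in 143 of 144 pairs that can be ranked; one reaction energy alone shifts by 2.9 kcal/mol in the median, at least double the 0.1 kcal/mol of a difference; the counts compare one setting with the other and give no verdict on the harmonic treatment.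

This pair's own difference changes by 0.4 kcal/mol between the two settings, outside the rule's 0.2 kcal/mol; in electronic energy as in the zero-point-corrected energy, the lower reaction energy belongs to the (trimethylsilyl)methyl member.

How often such an estimate holds was counted on some computed cases of the class; for further cases it may hold less often.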